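The propyl member is drawn as `O=C1CC[N+:2](=[CH2:1])[N-:8]1.CCC[CH:7]=[CH2:5]>>CCC[C@@H:7]1[CH2:1][N:2]2CCC(=O)[N:8]2[CH2:5]1`, and the dimethylcarbamoyl member as `O=C1CC[N+:2](=[CH2:1])[N-:8]1.CN(C)C(=O)[CH:7]=[CH2:5]>>CN(C)C(=O)[C@@H:7]1[CH2:1][N:2]2CCC(=O)[N:8]2[CH2:5]1`.

Read from left to right, both reactions drawn here are of one class: each is a 1,3-dipolar cycloaddition of an azomethine imine to an alkene.

The single change between the two structures is the group on C7: a propyl group in the propyl member, a dimethylcarbamoyl group in the dimethylcarbamoyl member. The azomethine imine is the same molecule in each reaction: a five-membered ring in which N2 and N8 are bonded to each other, with a carbonyl group next to N8 and two methylene groups leading from that carbonyl group back to N2. N2 carries a formal positive charge and a double bond to the methylene carbon C1; N8 carries a formal negative charge. The alkene is terminal: C5 is a methylene end, and C7 bears one hydrogen and the varied group. In both reactions two bonds form, C1-C7 and N8-C5. C1-N2 drops to a single bond, and C7-C5 drops to a single bond; no bond is drawn as breaking. The varied group sits directly on C7, an atom that gains a bond. Each product is neutral at N2 and N8 and holds a new five-membered ring of C1, N2, N8, C5 and C7, which shares N2 and N8 with the original ring and carries the varied group on C7.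

A barrier means, for both members, the height above the separated molecules; every barrier below is an electronic energy in the gas phase; no structure is optimised anew for either level: the geometries are those of B3LYP-D3(BJ)/def2-SVP; at 1.0 kcal/mol or less a gap counts as too close to call. The members are compared by their exo transition states, and the endo ones are left out.

The barriers at B3LYP-D3(BJ)/def2-SVP are 6.7 kcal/mol for the propyl member and 3.5 kcal/mol for the dimethylcarbamoyl member: the dimethylcarbamoyl member has the lower barrier, by 3.2 kcal/mol.

For the propyl member the barrier at B3LYP-D3(BJ)/def2-TZVP is 10.8 kcal/mol, for the dimethylcarbamoyl member it is 8.0 kcal/mol; the gap is 2.8 kcal/mol, and the lower barrier is the dimethylcarbamoyl member's.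

Going from B3LYP-D3(BJ)/def2-SVP to B3LYP-D3(BJ)/def2-TZVP, the barrier of the propyl member moves by +4.1 kcal/mol, that of the dimethylcarbamoyl member by +4.5 kcal/mol; taken as the dimethylcarbamoyl member's barrier less the propyl member's, the gap is -3.2 kcal/mol at B3LYP-D3(BJ)/def2-SVP and -2.8 kcal/mol at B3LYP-D3(BJ)/def2-TZVP, a move of 0.4 kcal/mol.

Taking the counted pairs of the class together, 66 pairs of 96 reactions, a single barrier moves by a median of 4.6 kcal/mol, the gap of a pair by a median of 0.4 kcal/mol, signs left aside; eight of ten gaps stay within 0.7 kcal/mol; among the 42 pairs with a called gap at B3LYP-D3(BJ)/def2-SVP the order is the same at B3LYP-D3(BJ)/def2-TZVP for 38, the other way round for none and too close to call for 4; the count takes in this pair too.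

For a further pair of this class, the gap at B3LYP-D3(BJ)/def2-TZVP is usually found within 0.7 kcal/mol of the gap at B3LYP-D3(BJ)/def2-SVP; a barrier by itself moves by 4.6 kcal/mol in the median, at least twice as far as a gap (0.4 kcal/mol); what is counted is what the change of level does to a pair's gap, not the error of either level.

This pair's gap moves by 0.4 kcal/mol, within the allowance of 0.7 kcal/mol; the dimethylcarbamoyl member has the lower barrier at B3LYP-D3(BJ)/def2-SVP and at B3LYP-D3(BJ)/def2-TZVP alike: the order holds.

How often such an estimate holds was counted on some computed cases of the class; for further cases it may hold less often.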